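What can be read off the drawing before any energy is asked for? The diene `N#C[C:9]1=[CH:5]CC[CH:1]=[CH:2]1` is a six-membered ring, and its cyano group sits on C9, an inner carbon of the diene, next to the reacting end C5. The other reacting end is C1. In the partner `[CH2:8]=[CH:7]C=O` the aldehyde group stands on C7, and C8 is the bare methylene end. Two bonds form, C5-C8 and C1-C7. C9-C2 rises to a double bond, while C5-C9, C2-C1 and C8-C7 each drop to a single bond. The reacting atoms make a ring of six at the transition state, which is endo, with the aldehyde s-cis, and the product is `N#CC1=C[C@H]2CC[C@@H]1C[C@H]2C=O`.

How high should the climb be? The forecaster reasoned that the cyano group pulls electron density from the diene while the partner is itself electron-poor. It reasoned that this pairing should make the barrier somewhat greater than that of the unsubstituted diene. The forecaster thought that the effect would stay moderate, since C9 takes part in neither new bond. It expected a diene already locked in its ring to pay no conformational price. The reaction energy was expected to be strongly negative, because two pi bonds would become two sigma bonds. The forecaster thought that the bicyclic skeleton and the lost conjugation of the diene would take a little of that back.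

A number needs its convention before it means anything: unless something else is named, an energy here is an electronic energy at ωB97M-V/def2-TZVP on geometries from B3LYP-D3(BJ)/def2-SVP in the gas phase, and a barrier is counted from the separated molecules. In that convention the calculation finds a barrier in electronic energy above the separated molecules at ωB97M-V/def2-TZVP//B3LYP-D3(BJ)/def2-SVP in the gas phase that comes to 17.5 kcal/mol. On this height, the blind forecast of 20.0 kcal/mol for the barrier in electronic energy above the separated molecules at ωB97M-V/def2-TZVP//B3LYP-D3(BJ)/def2-SVP in the gas phase lies 2.5 kcal/mol over the calculated value. The energy of the whole step is a reaction energy in electronic energy between the separate, relaxed molecules of the two sides at ωB97M-V/def2-TZVP//B3LYP-D3(BJ)/def2-SVP in the gas phase that comes to -37.9 kcal/mol. The blind forecast of -31.0 kcal/mol for the reaction energy in electronic energy between the separate, relaxed molecules of the two sides at ωB97M-V/def2-TZVP//B3LYP-D3(BJ)/def2-SVP in the gas phase lies 6.9 kcal/mol over the calculated value.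

Which kind of energy is meant? With vibrations counted, going from electronic energy to electronic energy with zero-point energy at B3LYP-D3(BJ)/def2-SVP in the gas phase raises the barrier, counted from the separated molecules, by 2.1 kcal/mol. Next, going from electronic energy to enthalpy at B3LYP-D3(BJ)/def2-SVP in the gas phase raises the barrier, counted from the separated molecules, by 1.2 kcal/mol. The free energy of activation is the difference in free energy between the saddle point and the starting molecules, thermal and entropic terms included, at a stated standard state. For it, going from electronic energy to free energy (harmonic, 1 atm) at B3LYP-D3(BJ)/def2-SVP in the gas phase raises the barrier, counted from the separated molecules, by 15.1 kcal/mol. With the low modes treated otherwise, going from electronic energy to free energy (low modes after Grimme, 1 atm) at B3LYP-D3(BJ)/def2-SVP in the gas phase raises the barrier, counted from the separated molecules, by 15.5 kcal/mol.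

Does the method matter on fixed geometries? Side by side, with the saddle point and the minima on both sides kept as optimised at B3LYP-D3(BJ)/def2-SVP, the barrier in electronic energy above the separated molecules in the gas phase comes to 9.4 kcal/mol at B3LYP-D3(BJ)/def2-SVP, 9.3 kcal/mol at B3LYP-D3(BJ)/6-31G(d), 7.8 kcal/mol at PBE0-D3(BJ)/def2-SVP and 17.5 kcal/mol at ωB97M-V/def2-TZVP. And a surrounding medium? For the polar one, going from the gas phase to a conductor-like polarizable continuum model of acetonitrile at B3LYP-D3(BJ)/def2-SVP, in electronic energy, lowers the barrier, counted from the separated molecules, by 1.2 kcal/mol. The kind that carries the thermal and entropic terms named above, but not the solvent correction, is a barrier in free energy (low modes after Grimme, 1 M) above the separated molecules at ωB97M-V/def2-TZVP//B3LYP-D3(BJ)/def2-SVP in the gas phase that comes to 31.1 kcal/mol.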